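Question: for the fragmentation `C#[C:6][CH2:5][C:1](=O)[O:7]C>>O=[C:1]=[CH2:5].C#[C:6][O:7]C`, what would one forecast from the structures alone for the barrier, for the lengths of O7-C6 and C5-C6 at the saddle point and for the position of the transition state, and what does the calculation give for each?

On seeing the structures, the forecaster pictured a single fragmentation through a small cycle made of C1, C5, C6 and O7. The drawn structures set the frame for this. In the reactant `C#[C:6][CH2:5][C:1](=O)[O:7]C` the methylene carbon C5 sits between the alkyne carbon C6 and the carbonyl carbon C1, and C1 carries the methoxy oxygen O7. In the products `[CH2:5]=[C:1]=O` and `C#[C:6][O:7]C`, C5 and C1 stay joined while O7 has moved over to C6. One bond forms, O7-C6. Two bonds break, C5-C6 and C1-O7.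

The forecaster reasoned that a fragmentation through so small a cycle should offer poor orbital overlap and should therefore be costly. It thought that both products would be high in energy compared with the starting ester, and that this should add to the cost. The forecaster concluded that the barrier would lie above that of fragmentations running through a wider cycle. On the geometry, the forecaster argued that the new bond from O7 to the alkyne carbon would have to close over a long distance. Since it also thought the step to be energetically demanding, it expected a transition state past the midpoint, on the late side. The forecaster pictured C5-C6 as substantially broken at that point. It expected O7-C6 to be still long there, yet clearly committed to bonding.

Now the calculation, beginning with the geometry. The reacting atoms form a ring of four atoms at the transition state, and the path has a single stage. The forming bond comes up for inspection at once: the optimised saddle point has O7-C6 measuring 1.46 Å at the transition state, to be set beside O7-C6 measuring 1.30 Å at the product end of the path. For this distance, the blind forecast of 1.82 Å for O7-C6 at the transition state came out 0.36 Å too long. Next to ask about is the carbon-carbon bond that has to go. It starts as C5-C6 measuring 1.46 Å at the reactant end of the path, and the saddle point shows C5-C6 measuring 1.57 Å at the transition state. The forecast of 2.02 Å for C5-C6 came out 0.45 Å too long. The third bond of the set is the ester carbon-oxygen bond, found as C1-O7 measuring 1.34 Å at the reactant end of the path and as C1-O7 measuring 1.97 Å at the transition state.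

How far has each bond come in terms of bonding? A word on the definitions is needed here: bond orders are Wiberg bond orders in the IAO basis and charges are IAO charges, at B3LYP-D3(BJ)/def2-SVP. In these terms O7-C6 has covered 70% of the way to its product bond order at the transition state, and C1-O7 has covered 74% of the way to its product bond order. For the carbon-carbon bond, C5-C6 has covered 21% of the way to its product bond order. The two breaking bonds can be put side by side: the bond order of C1-O7 at the transition state, 0.30, is smaller than that of C5-C6, 0.84. The bond that stays, between the methylene carbon and the carbonyl carbon, appears as C5-C1 with a bond order of 1.13 at the transition state. As for the sequence, along the path C5-C6 lags behind O7-C6, and along the path C1-O7 changes before C5-C6. Over the whole set, on average the three forming and breaking bonds stand at 55% of their change in bond order at the transition state. Concerning where the saddle point stands on the path, the blind forecast that the transition state would be late does not hold: this is a central transition state.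

What remains is the energy. The convention is this: barriers are counted from the minimum at the reactant end of the path; unless something else is named they are given in electronic energy, in the gas phase, at ωB97M-V/def2-TZVP//B3LYP-D3(BJ)/def2-SVP. The two fragments are reached with a reaction energy of 48.5 kcal/mol in electronic energy between the minima at the two ends of the path at ωB97M-V/def2-TZVP//B3LYP-D3(BJ)/def2-SVP in the gas phase. The climb to the four-membered saddle point is found as a barrier in electronic energy above the minimum at the reactant end of the path at ωB97M-V/def2-TZVP//B3LYP-D3(BJ)/def2-SVP in the gas phase that comes to 90.2 kcal/mol. Against that figure, the blind forecast of 62.0 kcal/mol for the barrier in electronic energy above the minimum at the reactant end of the path at ωB97M-V/def2-TZVP//B3LYP-D3(BJ)/def2-SVP in the gas phase came out 28.2 kcal/mol too low.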